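In `Cl[C:4]#[N+:9][N-:8]c1ccccc1`, C4 carries a chlorine, N8 carries a phenyl ring, and N9 stands between them, with a formal plus charge on N9 and a formal minus charge on N8. In `C1C[C:5](=[O:6])C1`, the carbonyl carbon C5 sits in a four-membered ring, with a ring methylene group on either side of it, and O6 is the carbonyl oxygen. No hydrogen sits on C4, N9, N8, C5 or O6.

Put side by side, the step is drawn as `Cl[C:4]#[N+:9][N-:8]c1ccccc1.C1C[C:5](=[O:6])C1>>Cl[C:4]1=[N:9][N:8](c2ccccc2)[C:5]2(CCC2)[O:6]1`. Two bonds form, C4-O6 and N8-C5, and they close a five-membered ring made of C4, N9, N8, C5 and O6. The chain end with the chlorine goes to the oxygen, and the chain end with the phenyl ring goes to the carbonyl carbon. N9 takes on no new partner. In the ketone, C5 has two ring carbons and O6 as neighbours; in the drawn product it has four neighbours, the two ring carbons, O6 and N8, and it belongs to both rings. The chlorine stays on C4 and the phenyl ring stays on N8. O6-C5 drops to a single bond, and C4-N9 is drawn as a double bond in the new ring.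

The step drawn here, read from left to right, is a 1,3-dipolar cycloaddition of a nitrile imine to a carbonyl group.

The drawing leaves two things open for the calculation: the place of the transition state on the path, and the height of the barrier. The charges are IAO charges and the bond orders are of Wiberg's kind, in the IAO basis. Energies are given in electronic energy at B3LYP-D3(BJ)/def2-SVP in the gas phase, unless something else is named, and a barrier is counted from the complex of the two partners.

The atoms to watch are C4 with O6, and N8 with C5. In the calculation, at 25% of the stretch of the path in which the bonds change the electronic energy at B3LYP-D3(BJ)/def2-SVP in the gas phase is 11.8 kcal/mol above the complex of the two partners, with C4-O6 at 2.19 Å (bond order 0.14), N8-C5 at 2.42 Å (0.14).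

Where does the transition state lie? The transition state comes at 39% of the stretch of the path in which the bonds change. Judged by how far the bond changes have come, the transition state is early.

How high is the barrier? The climb comes out as a 13.0 kcal/mol barrier in electronic energy above the complex of the two partners at B3LYP-D3(BJ)/def2-SVP in the gas phase. A second calculation puts it at a 14.0 kcal/mol barrier in electronic energy above the complex of the two partners at ωB97M-V/def2-TZVP//B3LYP-D3(BJ)/def2-SVP in the gas phase.

The path has a single stage.

Now look again at O6 with C4, and at C5 with N8, where the new ring is closing up. In the computed path, at 98% of the stretch of the path in which the bonds change the electronic energy at B3LYP-D3(BJ)/def2-SVP in the gas phase is 31.1 kcal/mol below the complex of the two partners, with C4-O6 at 1.38 Å (bond order 1.01), N8-C5 at 1.61 Å (0.89). The point at 98% of that stretch is not the path's end: its energy stands 11.1 kcal/mol above the minimum at the product end of the path. The calculation gives a reaction energy of -42.2 kcal/mol in electronic energy between the minima at the two ends of the path at B3LYP-D3(BJ)/def2-SVP in the gas phase.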